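Start with the bonds to make and break, by their atom labels, in `FC(F)[C:5]#[N+:1][S-:8].C1COC([C:2]#[N:7])O1>>FC(F)[c:5]1[n:1][s:8][c:2](C2OCCO2)[n:7]1`. The step drawn here, read from left to right, is a 1,3-dipolar cycloaddition of a nitrile sulfide to a nitrile. On the left stands the nitrile sulfide `FC(F)[C:5]#[N+:1][S-:8]`: C5 is triple-bonded to N1, N1 carries the formal positive charge, and S8, bonded to N1, carries the formal negative charge. C5 bears a difluoromethyl group. Its partner is `[N:7]#[C:2]C1OCCO1`, a nitrile whose cyano carbon C2 is triple-bonded to N7. C2 is attached to a five-membered dioxolane ring, at the ring carbon that lies between the two oxygens. On the right stands one neutral molecule, `FC(F)[c:5]1[n:1][s:8][c:2](C2OCCO2)[n:7]1`, with a five-membered thiadiazole ring made of C5, N1, S8, C2 and N7. Two bonds are new: C5-N7 joins the carbon bearing the difluoromethyl group to the nitrile nitrogen, and S8-C2 joins the sulfur to the nitrile carbon. No bond is drawn as broken outright. C5-N1 and N7-C2, triple in the reactants, are ring bonds in the product. The geometries come from B3LYP-D3(BJ)/def2-SVP and stay the same at both levels; a reaction energy is the difference between the separate, relaxed molecules of the two sides; the comparison is of electronic energies in the gas phase. This step's reaction energy reads -61.9 kcal/mol at M06-2X/def2-TZVP and -66.9 kcal/mol at ωB97M-V/def2-TZVP: a shift of -5.0 kcal/mol. Over 61 counted steps of this class, the same change of level shifts the reaction energy by -5.0 kcal/mol in the median, by -5.6 kcal/mol to -4.2 kcal/mol in eight of ten; among those counted, this step lies inside that span. For a further step of this class, its reaction energy at M06-2X/def2-TZVP less 5.0 kcal/mol stands for the one at ωB97M-V/def2-TZVP, give or take 0.8 kcal/mol, as far as that span reaches from the median; the margin is on the shift between the two levels alone, not on how accurate either level is. Worked on this step, -61.9 kcal/mol less 5.0 kcal/mol makes -66.9 kcal/mol: the value at ωB97M-V/def2-TZVP, to the tenth.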